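The forecaster saw the drawn structures, the bonds that change, the level of theory, the medium and what was asked; every number of the calculation stayed hidden from it. The step as drawn is `O=C1CC[N+:6](=[CH2:9])[N-:1]1.O=C(C(F)(F)F)[CH:5]=[CH2:4]>>O=C1CC[N:6]2[CH2:9][CH2:4][C@H:5](C(=O)C(F)(F)F)[N:1]12`. The step drawn here, read from left to right, is a 1,3-dipolar cycloaddition of an azomethine imine to an alkene. Partner A is `[CH2:9]=[N+:6]1CCC(=O)[N-:1]1`, which bears N1, N6 and C9, and partner B is `[CH2:4]=[CH:5]C(=O)C(F)(F)F`, which bears C4 and C5.

The ring of partner A, as drawn, holds five atoms. In that ring N1 carries the formal negative charge and is bonded to N6 and to the ring carbonyl carbon. N6 carries the formal positive charge and is joined by a double bond to the methylene carbon C9 outside the ring. The atoms C9, N6 and N1 make up the dipole. In partner B, C4 is the terminal methylene carbon of the double bond to C5, and C5 bears the trifluoroacetyl group. Two bonds form, C9-C4 and N1-C5, while C9-N6 drops to a single bond and C4-C5 drops to a single bond. N1 and N6 stay bonded to each other and become the shared atoms of two fused rings, and C5 becomes a stereocentre.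

The forecaster pictured C9 as the electrophilic end of the dipole and N1 as its nucleophilic end. It reasoned that C4 would be the natural site of nucleophilic attack in a strongly electron-poor alkene. It expected C5 to bond only late, once charge had built up. The forecaster assumed that the filled orbital of the dipole and the empty orbital of the alkene would dominate, with the largest coefficients on C9 and C4, but it was mistaken about C9, since the filled orbital of an azomethine imine is largest on the end nitrogen, here N1. From its assumption it inferred that C9-C4 should be clearly the more advanced bond at the transition state. N1-C5 was expected to lag and stay long, since the acyl group on C5 should delocalize the developing negative charge. The forecaster judged the alkene so electron-poor and, following its mistaken premise about C9, the dipole so good a nucleophile at carbon that the climb from the complex of the two partners should be eased. Both forming bonds should still be long at the transition state, and the forecaster concluded that the transition state would lie early.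

The transition state of the calculation carries a single imaginary frequency of 349i cm-1. The optimised geometry has C9-C4 measuring 2.05 Å at the transition state. The forecast of 2.15 Å for C9-C4 proved 0.10 Å too long, which counts as a hit. The nitrogen-carbon contact is the other forming bond, with N1-C5 measuring 2.63 Å. The forecast of 2.45 Å for N1-C5 proved 0.18 Å too short. For comparison, the product has C9-C4 measuring 1.54 Å at the product end of the path and N1-C5 measuring 1.45 Å.

Charges are IAO charges and bond orders are Wiberg bond orders in the IAO basis, at B3LYP-D3(BJ)/def2-SVP. How far have the bonds come at the saddle point? The two forming bonds show a bond order of 0.46 for C9-C4 at the transition state and a bond order of 0.14 for N1-C5. The bonds drawn double in the partners show a bond order of 1.32 for C9-N6 and a bond order of 1.46 for C4-C5. C9-C4 has made 44% of its change in bond order, and N1-C5 has made 13% of its change in bond order. On average the two forming bonds stand at 28% of their change in bond order. The blind forecast that the transition state would be early holds: the transition state is early.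

Which forming bond moves in the imaginary mode? C9-C4 makes up 95% of the stretching of the two forming bonds in the imaginary mode, and N1-C5 makes up 5% of the stretching of the two forming bonds in the imaginary mode. The path runs in two stages through a single transition state, with no minimum between them, and along the path C9-C4 changes before N1-C5.

Between the partners, the gap from the HOMO of partner B to the LUMO of partner A at B3LYP-D3(BJ)/def2-SVP, 6.2 eV, is larger than the gap from the HOMO of partner A to the LUMO of partner B at B3LYP-D3(BJ)/def2-SVP, 3.6 eV. Charge passes between them as well: partner A has given up 0.20 e of charge at the transition state, and partner B has taken up 0.20 e of charge at the transition state.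

The remaining questions concern energy, and here the level is ωB97M-V/def2-TZVP//B3LYP-D3(BJ)/def2-SVP in the gas phase, energies are told in electronic energy and a barrier is measured from the complex of the two partners, save where something else is named. The electronic distortion energy of partner A at B3LYP-D3(BJ)/def2-SVP in the gas phase, 8.9 kcal/mol, and that of partner B, 8.2 kcal/mol, are about the same. Against these costs stands an electronic interaction energy of -24.5 kcal/mol between the two distorted partners at the transition state at B3LYP-D3(BJ)/def2-SVP in the gas phase. Over the whole path the calculation gives a -32.5 kcal/mol reaction energy at ωB97M-V/def2-TZVP//B3LYP-D3(BJ)/def2-SVP in the gas phase, in electronic energy, between the minima at the two ends of the path. The climb itself comes out as a barrier of 9.2 kcal/mol at ωB97M-V/def2-TZVP//B3LYP-D3(BJ)/def2-SVP in the gas phase, in electronic energy, above the complex of the two partners. The blind forecast of 9.0 kcal/mol for the barrier in electronic energy above the complex of the two partners at ωB97M-V/def2-TZVP//B3LYP-D3(BJ)/def2-SVP in the gas phase proved 0.2 kcal/mol too low, which counts as a hit.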